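`CC(=O)C(C)(C)[c:5]1[n:2][s:7][c:6](=O)[o:3]1`

I begin with what is drawn. A quaternary carbon hangs on C5. That carbon bears two methyl groups and an acetyl group. C5 also holds N2 and O3. N2 goes on to S7. S7 and O3 both end on C6, and C6 carries a carbonyl oxygen. The molecule has a five-membered ring. I write the step down now: `CC(=O)C(C)(C)[c:5]1[n:2][s:7][c:6](=O)[o:3]1>>CC(=O)C(C)(C)[C:5]#[N+:2][S-:7].O=[C:6]=[O:3]`. As drawn, from left to right, this step is a loss of carbon dioxide from a 1,3,4-oxathiazol-2-one to a nitrile sulfide. Two bonds must break: C5-O3 and S7-C6.

Now for what the forecaster reasoned from these structures. The forecaster reasoned that S7-C6 would be intrinsically long and weak, with a soft sulfur on an acyl carbon. The forecaster thought that C5-O3 would have partial double-bond character through conjugation of O3 across C5 toward N2. S7-C6 should therefore stretch first, and C5-O3 should follow it. The whole change should run in a single concerted stage through one saddle. The forecaster reasoned that both bonds would need to be extended before the fragments could gain stabilization, so the transition state should be late. The forecaster judged that this ring type would need strong heating to lose carbon dioxide. The forecaster concluded that the barrier should answer to that demand.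

I need a scale before I go on. What follows is electronic energy at B3LYP-D3(BJ)/def2-SVP in the gas phase wherever nothing else is named, with each barrier counted from the minimum at the reactant end of the path. Bond orders are Wiberg bond orders in the IAO basis.

I look at C5-O3 and S7-C6 at one point of the path. 26% into the stretch of the path in which the bonds change, the electronic energy at B3LYP-D3(BJ)/def2-SVP in the gas phase stands at 25.2 kcal/mol above the minimum at the reactant end of the path; C5-O3 is 1.80 Å long (bond order 0.59), S7-C6 is 2.00 Å long (0.78).

I want the saddle next. Where does the transition state lie? The transition state lies at 48% of the stretch of the path in which the bonds change. How far have the two breaking bonds gone there? The blind forecast that the transition state would be late holds: the two breaking bonds have made 62% of their change in bond order at the transition state, on average: by that measure (under 40% early, over 60% late) it is late; where it lies on the way, in per cent of the stretch, is another measure.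

How high is that saddle? The calculation gives a 38.8 kcal/mol barrier in electronic energy above the minimum at the reactant end of the path at ωB97M-V/def2-TZVP//B3LYP-D3(BJ)/def2-SVP in the gas phase. Right beside it stands a 32.1 kcal/mol barrier in electronic energy above the minimum at the reactant end of the path at B3LYP-D3(BJ)/def2-SVP in the gas phase. The blind forecast of 32.0 kcal/mol for the barrier in electronic energy above the minimum at the reactant end of the path at B3LYP-D3(BJ)/def2-SVP in the gas phase lies 0.1 kcal/mol under the calculated value and counts as a hit.

Do the two bonds go together or one after the other? The blind forecast that S7-C6 would change before C5-O3 along the path does not hold: along the path S7-C6 lags behind C5-O3. Each bond has its own marker on the path. C5-O3 reaches half of its change at 30% of the stretch of the path in which the bonds change, and S7-C6 reaches half of its change at 49% of that stretch.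

Does the path break into stages? The blind forecast that the path would run in one stage holds: along the path the bonds change in one stage.

I return to C5-O3 and S7-C6 at a second point. 96% into the stretch of the path in which the bonds change, the electronic energy at B3LYP-D3(BJ)/def2-SVP in the gas phase stands at 18.7 kcal/mol above the minimum at the reactant end of the path; C5-O3 is 2.51 Å long (bond order 0.02), S7-C6 is 2.68 Å long (0.12). At 96% of that stretch the path is not yet at its end: the energy there lies 9.5 kcal/mol above the minimum at the product end of the path. The step has a 9.2 kcal/mol reaction energy in electronic energy between the minima at the two ends of the path at B3LYP-D3(BJ)/def2-SVP in the gas phase.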